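`C[C:7](=O)[C@@H:8](C)[C:6](N)=[O:9]>>C[C:7](=O)[O:9]/[C:6](N)=[CH:8]\C`

The reactant as drawn is a chain in which one carbon bears a hydrogen, a methyl group, an acetyl group and a primary amide group. The product is an enol ester: the acetyl group now sits on the former amide oxygen, next to a carbon-carbon double bond. One bond forms, C7-O9, and one bond breaks, C8-C7.

Reactant end of the path, transition state, product end: in that order, the Wiberg orders (IAO basis, at B3LYP-D3(BJ)/def2-SVP) of the bonds that change: C7-O9 0.02, 0.51, 1.06; C8-C7 0.96, 0.34, 0.02; C8-C6 0.91, 1.24, 1.75; C6-O9 1.72, 1.22, 0.94.

C7 is the carbonyl carbon of the acetyl group, held by the central carbon C8 on the reactant side and by the amide oxygen O9 on the product side. In the calculation, of the bonds that form or break, C8-C7, which breaks, has come furthest at the transition state, 66% of its change in bond order, and C7-O9, which forms, least, 47%.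

In the mode that belongs to the single imaginary frequency of 538i cm-1 at the transition state, C8-C7 and C7-O9 share the stretching of the two forming and breaking bonds about evenly: 50% and 50%.

The IAO charges on the labelled atoms, at B3LYP-D3(BJ)/def2-SVP, in e, again at the reactant end of the path, the transition state and the product end: C7 0.39, 0.47, 0.53; C8 -0.20, -0.32, -0.23; C6 0.43, 0.42, 0.28; O9 -0.48, -0.47, -0.32.

C8 is the carbon between the two carbonyl groups of the reactant, and it keeps its methyl group and its hydrogen throughout. By the computed charges, the largest shift toward negative charge among the labelled atoms on the way to the transition state is C8's: 0.12 e.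

Taken together, the labelled atoms bear more charge, whatever its sign, at the transition state than at either end of the path.

Two of the changing bonds end at C8: the one to the acetyl carbon C7 and the one to the amide carbon C6. Added up over the changing bonds that end at one atom, the Wiberg orders at the reactant end of the path, at the transition state and at the product end come to: C8 (C8-C7 and C8-C6): 1.87, 1.58, 1.77, lowest at the transition state.

The four reacting atoms C7, C8, C6 and O9 form a ring at the transition state, and for the passage of the acetyl group from carbon to oxygen the calculation gives a barrier of 60.5 kcal/mol in electronic energy above the minimum at the reactant end of the path at ωB97M-V/def2-TZVP//B3LYP-D3(BJ)/def2-SVP in the gas phase.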